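Diazomethane, `[CH2:6]=[N+:4]=[N-:1]`, offers a methylene end C6 and a terminal nitrogen N1, and the alkene partner `COC([CH:5]=[C:9](C)C)OC` has C5 and C9 joined by a double bond. C9 bears two methyl groups, while C5 bears one hydrogen and a dimethoxymethyl group. In the second member, `C[C:9](C)=[CH:5]C(C)(C)C`, a tert-butyl group stands on C5 in its place, and nothing else differs. The reaction as drawn is `[CH2:6]=[N+:4]=[N-:1].COC(OC)[CH:5]=[C:9](C)C>>COC(OC)[C@@H:5]1[CH2:6][N:4]=[N:1][C:9]1(C)C`: C6 bonds to C5, N1 bonds to C9, and the product `COC(OC)[C@@H]1CN=NC1(C)C` holds a five-membered ring. The one change thus sits directly on an atom that receives a new bond.

From these structures the forecaster reasoned that the three methyls of the tert-butyl group would stand in the way of the incoming C6. It expected the dimethoxymethyl group to present a smaller and more adaptable profile. The forecaster assumed that diazomethane would react faster with an alkene poorer in electrons. The tert-butyl group should donate electron density to the alkene, and the two oxygens of the acetal carbon should withdraw it from C5. The forecaster concluded that both effects would give the dimethoxymethyl member the lower barrier, and it guessed a definite size for the gap.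

Unless the sentence names something else, read every energy as electronic energy at ωB97M-V/def2-TZVP on geometries from B3LYP-D3(BJ)/def2-SVP in the gas phase and every barrier as measured from the separated molecules. On the order of the two members, the blind forecast that the dimethoxymethyl member would have the lower barrier holds: the barrier in electronic energy above the separated molecules at ωB97M-V/def2-TZVP//B3LYP-D3(BJ)/def2-SVP in the gas phase for the tert-butyl member, 19.9 kcal/mol, is higher than that for the dimethoxymethyl member, 17.7 kcal/mol. The blind forecast of 2.5 kcal/mol for the gap by which the dimethoxymethyl member would lie below the other, both barriers taken in electronic energy above the separated molecules at ωB97M-V/def2-TZVP//B3LYP-D3(BJ)/def2-SVP in the gas phase, came out 0.3 kcal/mol too large, which counts as a hit. In the calculation, the barrier in electronic energy above the separated molecules at ωB97M-V/def2-TZVP//B3LYP-D3(BJ)/def2-SVP in the gas phase of the tert-butyl member lies 2.2 kcal/mol above that of the dimethoxymethyl member.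

Charges are IAO charges and bond orders are Wiberg bond orders in the IAO basis, at B3LYP-D3(BJ)/def2-SVP. The transition state is early in both members. C5 carries the changed group, and the bond to ask about is C6-C5, with N1-C9 as its partner at the other end of the dipole. The optimised saddle points show lengths of 2.26 Å for C6-C5 and 2.32 Å for N1-C9 at the transition state of the dimethoxymethyl member, and lengths of 2.28 Å for C6-C5 and 2.28 Å for N1-C9 at the transition state of the tert-butyl member. The two members are about the same in the C6-C5 distance, the charge on C6, the charge on N1 and the charge on C9, all at the transition state. The remaining distance differs: N1-C9 at the transition state of the dimethoxymethyl member, 2.32 Å, is longer than that bond at the transition state of the tert-butyl member, 2.28 Å. The atom bearing the group also differs, where the charge on C5 at the transition state of the dimethoxymethyl member, -0.18 e, is more negative than that at the transition state of the tert-butyl member, -0.15 e.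

The step ends at the five-membered rings, `COC(OC)[C@@H]1CN=NC1(C)C` and `CC(C)(C)[C@@H]1CN=NC1(C)C`, and here the reaction energy in electronic energy between the separate, relaxed molecules of the two sides at ωB97M-V/def2-TZVP//B3LYP-D3(BJ)/def2-SVP in the gas phase for the dimethoxymethyl member, -40.4 kcal/mol, is lower than that for the tert-butyl member, -39.1 kcal/mol. The two barriers can also be read with the method that supplied the geometries. The barrier in electronic energy above the separated molecules at B3LYP-D3(BJ)/def2-SVP in the gas phase for the tert-butyl member, 16.0 kcal/mol, is higher than that for the dimethoxymethyl member, 13.8 kcal/mol.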